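A: On seeing `C/[CH:7]=[C:4](/O)[C:5](=O)[CH2:9]N` and `C[C@H:7]([C:4](O)=[C:5]=O)[CH2:9]N`, the forecaster thought of an alkyl shift across three carbons. C9, the methylene carbon that bears the amino group, leaves the carbonyl carbon C5 and ends on the alkene carbon C7. C4, with its hydroxyl group, lies between the two.

B: What do the drawings alone say about the bonds?

A: C9-C5 breaks and C9-C7 forms. The oxygen on C5 becomes the ketene oxygen, and the hydroxyl group stays on C4. The reacting atoms C9, C5, C4 and C7 make a ring of four atoms at the transition state.

B: How did the forecaster get from there to a barrier?

A: The forecaster reasoned that a thermal shift of this kind would have no easy pericyclic route. It thought that the amino group could help the migrating carbon only slightly. The forecaster judged the cumulated ketene to be less stable than the conjugated starting material, so the step should cost energy. From these points it expected a barrier above that of a simple polar rearrangement.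

B: And the geometry?

A: The forecaster pictured C9 bridging both ends, and both partial bonds should then be stretched beyond a normal single bond. It expected the new bond to be somewhat longer than the breaking one. The forecaster judged the two distances to be close, and it thought the reorganisation of the pi system would be only partly advanced. On position it guessed central.

B: Then the calculated geometry. Where does the old bond start?

A: The optimised reactant has a C9-C5 distance of 1.52 Å at the reactant end of the path. At the saddle point the same pair of atoms shows a C9-C5 distance of 2.31 Å at the transition state. The forecast of 2.10 Å for C9-C5 was 0.21 Å too short.

B: What about the other end of the bridge?

A: There the calculation finds a C9-C7 distance of 2.48 Å, on the way to a C9-C7 distance of 1.54 Å at the product end of the path. For this contact, the blind forecast of 2.25 Å for C9-C7 at the transition state was 0.23 Å too short.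

B: Distances are one measure. How far have the bonds come electronically?

A: A definition is needed here: by bond order is meant the Wiberg bond order in the IAO basis, by charge the IAO charge, at B3LYP-D3(BJ)/def2-SVP. The migrating carbon keeps C9-C5 with a bond order of 0.31 at the transition state and has C9-C7 with a bond order of 0.30. Along the three-carbon unit there are C5-C4 with a bond order of 1.45 and C4-C7 with a bond order of 1.23.

B: Expressed as progress?

A: C9-C5 has made 68% of its change in bond order, and C9-C7 has made 31% of its change in bond order. The two forming and breaking bonds have made 50% of their change in bond order on average. On the place of the saddle point along the path, the blind forecast that the transition state would be central holds: the transition state is central.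

B: Does C9 change its charge on the way?

A: It carries -0.16 e on C9 at the reactant end of the path and -0.20 e on C9 at the transition state.

B: That leaves the energies. What is the convention?

A: It is this: unless something else is named, an energy here is an electronic energy at ωB97M-V/def2-TZVP on geometries from B3LYP-D3(BJ)/def2-SVP in the gas phase, and a barrier is counted from the minimum at the reactant end of the path. Between the two ends the computed path has a reaction energy in electronic energy between the minima at the two ends of the path at ωB97M-V/def2-TZVP//B3LYP-D3(BJ)/def2-SVP in the gas phase that comes to 19.9 kcal/mol.

B: And how high is the saddle point?

A: The climb comes out as a 93.0 kcal/mol barrier in electronic energy above the minimum at the reactant end of the path at ωB97M-V/def2-TZVP//B3LYP-D3(BJ)/def2-SVP in the gas phase. The blind forecast of 48.0 kcal/mol for the barrier in electronic energy above the minimum at the reactant end of the path at ωB97M-V/def2-TZVP//B3LYP-D3(BJ)/def2-SVP in the gas phase was 45.0 kcal/mol too low.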